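Let us begin with what the forecaster could see, and what not. It saw the two structures, the bonds that change, the level and the medium, and it saw no number of the calculation. You stand where it stood, so take a good look at the two molecules. Partner A is `[CH4:7]`, which bears C7 and H7, and partner B is `C=C(C)N(C)[N:6]=[C:3]=N`, which bears C3 and N6. In partner B, C3 is the central carbon of a cumulene, double-bonded to N6 on one side and to a terminal nitrogen bearing a hydrogen on the other. N6 carries a further nitrogen, and that nitrogen bears a methyl group and an isopropenyl group. Which bonds have to change? C7-C3 forms, N6-H7 forms and C7-H7 breaks, while N6-C3 drops to a single bond. The reacting atoms C7, H7, N6 and C3 form a ring of four atoms at the transition state.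

How hard should that be? The forecaster reasoned that nothing would activate the methane. It expected the breaking of the plain alkane bond C7-H7 to be the dominant cost. It judged an uncatalysed addition through a four-membered ring to be a very demanding process. It thought that no lone pair on the moving fragment would ease the passage. It expected the polar nitrogen acceptor and the electrophilic C3 to lower the barrier somewhat.

And the geometry? The forecaster expected C7 to stand roughly midway in its approach to C3. It expected C7-H7 to be stretched well beyond its normal length and yet to remain unsevered. What would the whole structure look like? The forecaster reasoned that bond making and bond breaking would both be advanced and that neither would be complete. It expected a moderately exothermic step. It concluded that the transition state should be central.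

Now you can open the calculation. Start with the path as a whole: the path has a single stage. How close have C7 and C3 come at the saddle point? The optimised structure has a C7-C3 distance of 1.94 Å at the transition state, and against that stands a C7-C3 distance of 1.51 Å at the product end of the path. The blind forecast of 2.15 Å for C7-C3 at the transition state is 0.21 Å longer than the calculated value.

Turn to the bond that has to break. The path opens with a C7-H7 distance of 1.10 Å at the reactant end of the path, and the computed saddle point has a C7-H7 distance of 1.35 Å at the transition state. For this stretched bond, the forecast of 1.40 Å for C7-H7 is 0.05 Å longer than the calculated value and counts as a hit.

The new partner of the hydrogen is N6. The saddle point holds an N6-H7 distance of 1.37 Å, set against an N6-H7 distance of 1.02 Å at the product end of the path.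

Lengths are one yardstick, and you need a second one: by bond order is meant the Wiberg bond order in the IAO basis, at B3LYP-D3(BJ)/def2-SVP. How far has each bond come? The saddle point carries a bond order of 0.46 for C7-C3 at the transition state, a bond order of 0.36 for N6-H7 and a bond order of 0.40 for C7-H7. The fourth changing bond shows a bond order of 1.38 for N6-C3. C7-C3 has made 46% of its change in bond order, and N6-H7 has made 40% of its change in bond order. C7-H7 has made 59% of its change in bond order. The three forming and breaking bonds have made 48% of their change in bond order on average. The same point has a synchronicity of 0.89 at the transition state. As for the look of the saddle point, the blind forecast that the transition state would be central holds: this is a central transition state.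

What does it cost to reach this point? Here the energies enter, and energies are given in electronic energy at ωB97M-V/def2-TZVP//B3LYP-D3(BJ)/def2-SVP in the gas phase, unless something else is named, and a barrier is counted from the separated molecules. Take the frontier orbitals of the two molecules next. Partner A brings the HOMO of partner A at -10.6 eV at B3LYP-D3(BJ)/def2-SVP. Partner B brings the HOMO of partner B at -5.4 eV at B3LYP-D3(BJ)/def2-SVP. The gap from the HOMO of partner A to the LUMO of partner B at B3LYP-D3(BJ)/def2-SVP, 11.0 eV, is larger than the gap from the HOMO of partner B to the LUMO of partner A at B3LYP-D3(BJ)/def2-SVP, 7.3 eV.

Now bend the two partners into their shapes at the saddle point, and you pay for it. The electronic distortion energy of partner B at B3LYP-D3(BJ)/def2-SVP in the gas phase, 43.6 kcal/mol, is larger than that of partner A, 29.9 kcal/mol. By this measure and at this level, the forecaster's guess that breaking C7-H7 would be the dominant cost does not hold. Between the distorted partners the calculation finds an electronic interaction energy of -4.5 kcal/mol between the two distorted partners at the transition state at B3LYP-D3(BJ)/def2-SVP in the gas phase. The 29.9 kcal/mol of electronic energy to distort partner A, the 43.6 kcal/mol of electronic energy to distort partner B and the electronic interaction energy of -4.5 kcal/mol between them add up to the barrier of 69.0 kcal/mol in electronic energy above the separated molecules at B3LYP-D3(BJ)/def2-SVP in the gas phase.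

One energy remains for this step, and it is a barrier of 70.7 kcal/mol in electronic energy above the separated molecules at ωB97M-V/def2-TZVP//B3LYP-D3(BJ)/def2-SVP in the gas phase. The blind forecast of 58.0 kcal/mol for the barrier in electronic energy above the separated molecules at ωB97M-V/def2-TZVP//B3LYP-D3(BJ)/def2-SVP in the gas phase lies 12.7 kcal/mol under the calculated value.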